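The bond to make in `FC(F)C/[C:6](=[O+:1]/[O-:7])[CH2:4]C(F)F>>FC(F)C/[C:6]([O:1][OH:7])=[CH:4]\C(F)F` is H4-O7, and the bond to break is H4-C4. As drawn, from left to right, this step is a 1,4-shift of a hydrogen from the syn alkyl group of a carbonyl oxide to its end oxygen. The starting molecule is a carbonyl oxide: C6 is double-bonded to O1, and O1 is single-bonded to O7. As drawn, O1 carries a formal positive charge and O7 a formal negative charge. C6 bears two identical groups, each a methylene joined to a difluoromethyl group. One of these methylenes is the reacting carbon, C4, which holds H4, a second hydrogen and a difluoromethyl group. The product is an alkenyl hydroperoxide. H4 passes from C4 to O7, and O7 ends up as the hydroxyl oxygen of the hydroperoxide group. C6-O1 drops to a single bond, and the two formal charges are gone from the drawing. C4-C6 rises to a double bond. In the product, C4 is an alkene carbon carrying one hydrogen and the difluoromethyl group. C6 is the other alkene carbon, carrying the hydroperoxide group through O1 and the second methylene with its difluoromethyl group. Only the level of the energy changes: the geometries are those of B3LYP-D3(BJ)/def2-SVP; reaction energies are differences between the reactant and the product, each at its lowest located minimum; all energies are electronic energies in the gas phase. For this step the calculation gives a reaction energy of -21.6 kcal/mol at M06-2X/def2-TZVP and of -20.2 kcal/mol at ωB97M-V/def2-TZVP: a shift of +1.4 kcal/mol. For this class (62 counted steps), the shift has its median at +1.7 kcal/mol; +1.3 kcal/mol to +2.2 kcal/mol holds eight of ten; this step is among those counted and lies inside that span. On a further step of the class, add 1.7 kcal/mol to the value at M06-2X/def2-TZVP, and the result estimates its reaction energy at ωB97M-V/def2-TZVP, give or take 0.5 kcal/mol, as far as that span reaches from the median; what the margin covers is the shift's spread among the counted steps, not the error of either level. Applied to this step, the rule turns -21.6 kcal/mol into -19.9 kcal/mol (plus 1.7 kcal/mol); the value computed at ωB97M-V/def2-TZVP is -20.2 kcal/mol, a gap of 0.3 kcal/mol, inside the margin.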